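`FC(F)(F)[C:3]#[N+:1][S-:5].C[C:4]1=[CH:2]CCCC1=O>>C[C@@:4]12C(=O)CCC[C@@H:2]1[C:3](C(F)(F)F)=[N:1][S:5]2`

`[CH:3]#[N+:1][S-:5].C[C:4]1=[CH:2]CCCC1=O>>C[C@@:4]12C(=O)CCC[C@@H:2]1[CH:3]=[N:1][S:5]2`

One class holds both reactions shown: taken from left to right as drawn, either one is a 1,3-dipolar cycloaddition of a nitrile sulfide to an alkene.

A single change separates the two reactions: the group on C3, a trifluoromethyl group in the trifluoromethyl member and a hydrogen atom in the hydrogen member. The left-hand side of each holds two separate molecules. One is the nitrile sulfide, an open chain with C3 triple-bonded to N1 and N1 bonded to S5, with a positive formal charge on N1 and a negative one on S5. The other is the alkene, the same molecule in both members: a cyclic ketone with a six-membered ring and a methyl group on one carbon of the ring double bond. C4 is that methyl-bearing carbon, joined to the carbonyl carbon, and C2 is the other end of the double bond.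

The right-hand side of each reaction is one molecule, with a new five-membered ring fused to the six-membered ring of the ketone. The new ring is made up of C3, N1, S5, C4 and C2, and it carries no formal charges. Two bonds form: C3-C2 and S5-C4. The triple bond is gone, with C3-N1 a double bond on the right-hand side, and C2-C4 drops to a single bond.

In both members the changed group stands directly on C3, an atom whose bonds change, on each side of the reaction. On the left-hand side C3 is the carbon end of the nitrile sulfide; on the right-hand side it is the ring carbon between N1 and C2. In the trifluoromethyl member the three fluorines are attached to the group's own carbon, one bond beyond C3.

Only the medium changes; the reaction energies stay electronic and at B3LYP-D3(BJ)/def2-SVP; one definition serves both members: right-hand side less left-hand side, taken between the separate, relaxed molecules of the two sides; the structures of reactants and products were optimised once, in the gas phase, and both media use them; lower means further towards the negative; at 1.0 kcal/mol or less apart, two reaction energies are too close to call.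

The trifluoromethyl member's reaction energy in the gas phase amounts to -48.4 kcal/mol, the hydrogen member's to -40.8 kcal/mol; the two differ by 7.6 kcal/mol, with the trifluoromethyl member the lower.

In a conductor-like polarizable continuum model of acetonitrile the trifluoromethyl member shows a reaction energy of -48.2 kcal/mol, the hydrogen member one of -37.9 kcal/mol; the two differ by 10.3 kcal/mol, with the trifluoromethyl member the lower.

The hydrogen member's reaction energy less the trifluoromethyl member's equals the energy of an exchange on paper, in which the hydrogen member's reaction runs forwards and the trifluoromethyl member's backwards.

The step from the gas phase to the conductor-like model of acetonitrile changes the reaction energy of the trifluoromethyl member by +0.2 kcal/mol and that of the hydrogen member by +2.9 kcal/mol; the difference between the two changes by 2.7 kcal/mol, from +7.6 kcal/mol to +10.3 kcal/mol.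

For this class the count runs over 1,131 pairs, which draw on 621 reactions: this change of medium shifts a reaction energy by 2.7 kcal/mol and the difference within a pair by 0.8 kcal/mol, median sizes; in eight pairs out of ten the difference changes by at most 1.6 kcal/mol; a lower member can be named in the gas phase in 879 pairs: in the conductor-like model of acetonitrile the same member is lower in 811, the other in 2, and the call is too close in 66; this pair is part of that count.

In the case of one more pair from this class, the difference in the gas phase serves as the estimate in the conductor-like model of acetonitrile, to within 1.6 kcal/mol eight times out of ten; of the 879 ranked pairs the ranking survives in 811; for a single reaction energy the median shift is 2.7 kcal/mol, two times the difference's 0.8 kcal/mol or more; the accuracy of the continuum model is not what these counts test.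

The rule, applied to this pair, misses by 2.7 kcal/mol, outside the 1.6 kcal/mol allowed; the ranking is the same both times: the trifluoromethyl member lies lower in the gas phase and in the conductor-like model of acetonitrile.

How often such an estimate holds was counted on some computed cases of the class; for further cases it may hold less often.

The gas-phase reaction energies are better taken from ωB97M-V/def2-TZVP, which on the same geometries gives -57.3 kcal/mol for the trifluoromethyl member and -48.0 kcal/mol for the hydrogen member.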